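What could the forecaster see? It saw the drawn structures, the bonds that change, the level and the medium. What it could see nowhere was a number: no energy, no distance, no bond order. The step as drawn is `CO[C:3]1=[CH:1][C@H:9](c2ccccc2)[O:5][C:7](=O)[CH2:4]1>>CO[C:3](/[CH:1]=[CH:9]/c1ccccc1)=[CH2:4].O=[C:7]=[O:5]`.

The step drawn here, read from left to right, is a retro-hetero-Diels-Alder loss of carbon dioxide from a 3,6-dihydro-2-pyranone to a diene.

The reactant ring has six atoms: C3, C1, C9, O5, C7 and C4. C3 carries the methoxy group and a double bond to C1, C9 carries the phenyl group, and C7 is the carbonyl carbon. C4-C7 and C9-O5 break, and C7 leaves with O5 as carbon dioxide. C3-C1 drops to a single bond, while C4-C3, C1-C9 and O5-C7 each rise to a double bond. Three things have to be known: how high the barrier is, how long the two breaking bonds are at the transition state, and where on the path that transition state sits. What can reasoning from the drawing supply?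

The forecaster reasoned that carbon dioxide was a reluctant partner for cycloaddition and that its extrusion would still face a barrier. It expected the phenyl and methoxy groups to bring that barrier down somewhat from that of the same ring without them. The forecaster argued that stretching C9-O5 would build benzylic and allylic stabilization at C9, while the departing oxygen would keep negative character. It reasoned that the methoxy group on C3 would push electron density toward C4, which could then leave C7 with some carbanion-like character. The forecaster concluded that C9-O5 should be the longer of the two breaking bonds at the transition state, and it expected both to be clearly stretched. The forecaster judged that the bonds being made and broken would be comparably developed, and that the transition state should sit in the middle of the path.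

An energy needs a convention before it means anything. Unless something else is named, an energy here is an electronic energy at ωB97M-V/def2-TZVP on geometries from B3LYP-D3(BJ)/def2-SVP in the gas phase, and a barrier is counted from the reactant at its lowest located minimum. Take the balance of the two sides. The step comes with a reaction energy in electronic energy between the separate, relaxed molecules of the two sides at ωB97M-V/def2-TZVP//B3LYP-D3(BJ)/def2-SVP in the gas phase that comes to -0.1 kcal/mol. And how high is the climb between them? Here the calculation reaches a barrier in electronic energy above the reactant at its lowest located minimum at ωB97M-V/def2-TZVP//B3LYP-D3(BJ)/def2-SVP in the gas phase that comes to 31.6 kcal/mol. The blind forecast of 33.0 kcal/mol for the barrier in electronic energy above the reactant at its lowest located minimum at ωB97M-V/def2-TZVP//B3LYP-D3(BJ)/def2-SVP in the gas phase lies 1.4 kcal/mol over the calculated value and counts as a hit.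

What do the two breaking bonds look like at the saddle point? The optimised ring has a C4-C7 distance of 1.52 Å at the reactant end of the path. The transition state then shows a C4-C7 distance of 1.64 Å at the transition state. The forecast of 2.05 Å for C4-C7 is 0.41 Å longer than the calculated value. The second breaking bond opens from a C9-O5 distance of 1.44 Å at the reactant end of the path. In the transition state the computed structure has a C9-O5 distance of 2.16 Å at the transition state. The forecast of 2.30 Å for C9-O5 is 0.14 Å longer than the calculated value and counts as a hit.

A distance alone does not say how much bonding is left, so what does? Bond orders are Wiberg bond orders in the IAO basis and charges are IAO charges, at B3LYP-D3(BJ)/def2-SVP. The two breaking bonds stand with C4-C7 with a bond order of 0.78 at the transition state and C9-O5 with a bond order of 0.28. Around the rest of the ring the calculation has C4-C3 with a bond order of 1.11, C1-C9 with a bond order of 1.38 and C3-C1 with a bond order of 1.42. The departing unit shows O5-C7 with a bond order of 1.42.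

How far have the two breaking bonds come? C4-C7 has covered 19% of the way to its product bond order, and C9-O5 has covered 69% of the way to its product bond order. The two breaking bonds have made 44% of their change in bond order on average. At the transition state, C9-O5 is further along than C4-C7. The saddle point carries a synchronicity of 0.42 at the transition state. The path has a single stage. Where, then, does the transition state sit? The blind forecast that the transition state would be central holds: this is a central transition state.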